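Start with what the drawings show. The dipole `CC(=O)[N-:7][N+:8](C)=[CH2:4]` is the same in both reactions: an acetyl group sits on N7, a methyl group sits on N8, and C4 is a bare methylene end double-bonded to N8. N7 carries the formal negative charge and N8 the formal positive one. The alkene is the part that changes. In `CS(=O)(=O)/[CH:2]=[CH:1]/C` C2 carries the methylsulfonyl group, and in `C/[CH:1]=[CH:2]/C=O` C2 carries the formyl group. In both alkenes C1 carries a methyl group, and the two groups stand trans across the double bond. The one change therefore sits directly on an atom that takes on a new bond. The methylsulfonyl reaction as drawn is `CC(=O)[N-:7][N+:8](C)=[CH2:4].CS(=O)(=O)/[CH:2]=[CH:1]/C>>CC(=O)[N:7]1[N:8](C)[CH2:4][C@@H:2](S(C)(=O)=O)[C@@H:1]1C`, and the formyl reaction is built the same way. C4-C2 forms and N7-C1 forms. C4-N8 drops to a single bond and C2-C1 drops to a single bond. The product holds a five-membered ring with its two nitrogens side by side.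

From the structures the forecaster reasoned that N7 would be the nucleophilic end and would add to C1 as in a conjugate addition. It reasoned that the barrier should go with how strongly the group on C2 pulls electron density out of the alkene. The forecaster thought a formyl group in full conjugation with the double bond would delocalize the developing negative charge at C2 very efficiently. It expected a methylsulfonyl group to withdraw mainly through induction and to polarize the alkene less. The forecaster expected the formyl member to have the lower barrier and guessed the size of the gap.

To fix terms, unless something else is named, an energy here is an electronic energy at ωB97M-V/def2-TZVP on geometries from B3LYP-D3(BJ)/def2-SVP in the gas phase and a barrier is counted from the separated molecules. As to which member has which barrier, the blind forecast that the formyl member would have the lower barrier does not hold: the barrier in electronic energy above the separated molecules at ωB97M-V/def2-TZVP//B3LYP-D3(BJ)/def2-SVP in the gas phase for the formyl member, 6.6 kcal/mol, is higher than that for the methylsulfonyl member, 3.8 kcal/mol. The blind forecast of 3.0 kcal/mol for the gap by which the formyl member would lie below the other, both barriers taken in electronic energy above the separated molecules at ωB97M-V/def2-TZVP//B3LYP-D3(BJ)/def2-SVP in the gas phase, came out 5.8 kcal/mol too large. With the methylsulfonyl group on C2, the barrier in electronic energy above the separated molecules at ωB97M-V/def2-TZVP//B3LYP-D3(BJ)/def2-SVP in the gas phase of the methylsulfonyl member lies 2.8 kcal/mol below that of the formyl member.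

Now the two transition states. The bond to ask about now is C4-C2. It ends on C2, the atom that carries the varied group. C4-C2 at the transition state of the methylsulfonyl member, 2.26 Å, is shorter than that bond at the transition state of the formyl member, 2.37 Å. The other new bond is N7-C1, which ends on C1 with its methyl group in both members. N7-C1 at the transition state of the formyl member, 2.08 Å, is shorter than that bond at the transition state of the methylsulfonyl member, 2.14 Å.

A word on terms for the next points: by bond order is meant the Wiberg bond order in the IAO basis, at B3LYP-D3(BJ)/def2-SVP. How evenly do the two new bonds change? The synchronicity at the transition state of the formyl member, 0.78, is smaller than that at the transition state of the methylsulfonyl member, 0.94. How far have the two new bonds come? The mean share of their change in bond order that the two forming bonds have made at the transition state of the formyl member, 32%, and that at the transition state of the methylsulfonyl member, 34%, are about the same. On the position along the path, the transition state is early in both members.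

The step ends in the ring products `CC(=O)N1[C@@H](C)[C@H](S(C)(=O)=O)CN1C` and `CC(=O)N1[C@H](C)[C@@H](C=O)CN1C`. For these two ends of the path, the reaction energy in electronic energy between the separate, relaxed molecules of the two sides at ωB97M-V/def2-TZVP//B3LYP-D3(BJ)/def2-SVP in the gas phase for the methylsulfonyl member, -50.3 kcal/mol, is lower than that for the formyl member, -45.9 kcal/mol. The level used for the geometries supplies a second pair of barriers: the barrier in electronic energy above the separated molecules at B3LYP-D3(BJ)/def2-SVP in the gas phase for the formyl member, 0.7 kcal/mol, is higher than that for the methylsulfonyl member, -4.8 kcal/mol.

Which way does the N7-C1 distance at the transition state go with the barrier in this pair?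

In this pair the lower barrier in electronic energy above the separated molecules at ωB97M-V/def2-TZVP//B3LYP-D3(BJ)/def2-SVP in the gas phase goes with the longer N7-C1 distance at the transition state.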